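`C[C:1]1=[C:9](C2OCCO2)[C:8](=[O:3])[C:6](=[O:2])[O:7]1>>C[C:1]([C:9](C1OCCO1)=[C:8]=[O:3])=[O:7].[C-:6]#[O+:2]`

The step drawn here, read from left to right, is a loss of carbon monoxide from a furan-2,3-dione to an alpha-oxoketene.

Which bonds have to be made and broken? O7-C6 and C6-C8 break, and no new bond joins two atoms that stand apart in the reactant. Both broken bonds end at C6, which leaves with O2 as the second product, `[C-]#[O+]`.

What is the reactant? `C[C:1]1=[C:9](C2OCCO2)[C:8](=[O:3])[C:6](=[O:2])[O:7]1` is a five-membered ring of C1, C9, C8, C6 and O7. C1 and C9 share the ring's double bond, C8 carries O3 as a ketone carbonyl, and C6 carries O2 as a carbonyl bonded to the ring oxygen O7.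

What sits on the reacting carbons? C1 bears a methyl group. C9 bears a dioxolane ring, attached through the carbon between that ring's two oxygens.

What do the remaining bonds become? In the open-chain product `C[C:1](=[O:7])[C:9](=[C:8]=[O:3])C1OCCO1`, O7-C1 rises to a double bond and C9-C1 drops to a single bond. C8-C9 rises to a double bond, and C8 then has double bonds to both C9 and O3. C6-O2 rises to a triple bond, with a formal negative charge on C6 and a formal positive charge on O2.

The barriers told here are electronic energies, all at B3LYP-D3(BJ)/def2-SVP; no structure was relaxed in a solvent model: each such model acts on the gas-phase geometries as they are; as its zero a barrier has the reactant at its lowest located minimum. For this step the calculation gives a barrier of 29.9 kcal/mol in the gas phase and of 31.5 kcal/mol in a conductor-like polarizable continuum model of toluene, a shift of +1.6 kcal/mol with the change of medium. Taking the 368 counted steps of the class together, this change of medium moves the barrier by +1.7 kcal/mol in the median; +0.9 kcal/mol to +2.0 kcal/mol covers eight of ten steps; this step belongs to those counted and lies within that span. If a further step of this class is in question, the barrier in the gas phase plus 1.7 kcal/mol serves as the estimate of the one in the conductor-like model of toluene, plus or minus 0.8 kcal/mol, the farthest that the span runs from its median; the margin speaks of the shift alone and leaves open whether the continuum model is right. Worked through for this step, 29.9 kcal/mol plus 1.7 kcal/mol equals 31.6 kcal/mol, beside 31.5 kcal/mol computed in the conductor-like model of toluene; the two lie 0.1 kcal/mol apart, inside the margin; with nothing added the gap would be 1.6 kcal/mol.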